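`O=[N+]([O-])c1cccc([C:3](=[CH:8]/[CH:9]=[CH2:5])/[CH:2]=[CH:4]\[CH3:7])c1`

The question is how high the barrier lies on each of the two hydrogen shifts open to the triene `C=C/C=C(\C=C/C)c1cccc([N+](=O)[O-])c1`, and what separates their transition states.

C7 is a methyl carbon, and it sits on C4. C4 is doubly bonded to C2, and C2 is joined to C3, which bears the nitrophenyl group. From C3 a double bond runs to C8, C8 is joined to C9, and C9 is doubly bonded to the methylene end C5. The aryl group thus stands at the middle of the seven-carbon chain from C7 to C5. C8 is the neighbour of that aryl-bearing carbon, and C5 lies two atoms along the chain from C8.

On both paths the atom that moves is H7, and it leaves C7. The fork lies in where it lands. On the one-five hydrogen shift to E-alkene path, `C=C/[CH:8]=[C:3](c1cccc([N+](=O)[O-])c1)\[CH:2]=[CH:4]/[CH3:7]>>C=C[CH2:8]/[C:3](c1cccc([N+](=O)[O-])c1)=[CH:2]\[CH:4]=[CH2:7]`, H7-C7 breaks and H7-C8 forms. C7-C4 and C2-C3 rise to double bonds, while C4-C2 and C3-C8 drop to single bonds. C8 ends as a methylene carbon bearing an unchanged vinyl group. On the one-seven hydrogen shift to EZ-alkenes path, `O=[N+]([O-])c1cccc([C:3](=[CH:8]/[CH:9]=[CH2:5])/[CH:2]=[CH:4]\[CH3:7])c1>>O=[N+]([O-])c1cccc([C:3](/[CH:8]=[CH:9]\[CH3:5])=[CH:2]/[CH:4]=[CH2:7])c1`, H7-C7 breaks and H7-C5 forms. C7-C4, C2-C3 and C8-C9 rise to double bonds, while C4-C2, C3-C8 and C9-C5 drop to single bonds. The drawn product is the same structure as the reactant, with C5 as the methyl carbon and C7 as the methylene end.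

The forecaster reasoned that the one-five shift would be sluggish. The forecaster argued that the hydrogen would have to lie close to the plane of the diene and that C7 and C8 would have to bend toward each other. The nitrophenyl group on C3 should give that shift little help, and its size could hamper the compact geometry. The forecaster pictured the extended chain of the one-seven shift taking up a helical shape that would carry the hydrogen from one face to the other. Delocalisation over that chain should stabilise its transition state, and the forecaster thought that the aryl group would tolerate the twist. The forecaster expected that the one-seven path would have the lower barrier and guessed a figure for the gap between the two.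

Unless something else is named, an energy here is an electronic energy at ωB97M-V/def2-TZVP on geometries from B3LYP-D3(BJ)/def2-SVP in the gas phase, and a barrier is counted from the reactant at its lowest located minimum. As to the order of the two paths, the blind forecast that the one-seven hydrogen shift to EZ-alkenes path would have the lower barrier holds: the barrier in electronic energy above the reactant at its lowest located minimum at ωB97M-V/def2-TZVP//B3LYP-D3(BJ)/def2-SVP in the gas phase on the one-seven hydrogen shift to EZ-alkenes path, 27.3 kcal/mol, is lower than that on the one-five hydrogen shift to E-alkene path, 40.6 kcal/mol. The blind forecast of 9.0 kcal/mol for the gap by which the one-seven hydrogen shift to EZ-alkenes path would lie below the other, both barriers taken in electronic energy above the reactant at its lowest located minimum at ωB97M-V/def2-TZVP//B3LYP-D3(BJ)/def2-SVP in the gas phase, came out 4.3 kcal/mol too small.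

In the calculation, the one-seven hydrogen shift to EZ-alkenes path is favoured over the one-five hydrogen shift to E-alkene path, of the paths computed, and the barrier in electronic energy above the reactant at its lowest located minimum at ωB97M-V/def2-TZVP//B3LYP-D3(BJ)/def2-SVP in the gas phase of the one-five hydrogen shift to E-alkene path lies 13.3 kcal/mol above that of the one-seven hydrogen shift to EZ-alkenes path.

Next come the transition states themselves. By bond order is meant the Wiberg bond order in the IAO basis, by charge the IAO charge, at B3LYP-D3(BJ)/def2-SVP. How far has each transfer come at its saddle point? The transition state is central in both paths. For the transfer to C8, H7-C7 and H7-C8 are about equally far along at the transition state of the one-five hydrogen shift to E-alkene path. For the transfer to C5, H7-C7 and H7-C5 are about equally far along at the transition state of the one-seven hydrogen shift to EZ-alkenes path. Set side by side, the two paths are about the same in the mean share of their change in bond order that the two forming and breaking bonds have made, the charge on H7, the charge on C7 and the synchronicity, all at the transition state.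

The receiving carbons themselves can be compared directly: the optimised structures have a charge of -0.21 e on C8 at the transition state of the one-five hydrogen shift to E-alkene path, beside a charge of -0.33 e on C5 at the transition state of the one-seven hydrogen shift to EZ-alkenes path.

Turning to the two sides of each reaction, the reaction energy in electronic energy between the separate, relaxed molecules of the two sides at ωB97M-V/def2-TZVP//B3LYP-D3(BJ)/def2-SVP in the gas phase on the one-five hydrogen shift to E-alkene path, 3.8 kcal/mol, is higher than that on the one-seven hydrogen shift to EZ-alkenes path, 0.0 kcal/mol.

Finally, the barrier in electronic energy above the reactant at its lowest located minimum at B3LYP-D3(BJ)/def2-SVP in the gas phase on the one-five hydrogen shift to E-alkene path, 37.8 kcal/mol, is higher than that on the one-seven hydrogen shift to EZ-alkenes path, 21.0 kcal/mol.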